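`C[O:7][C:2](=O)[NH:6][CH2:5]C`

Start with what sits on the reacting atoms in the drawing. C2 is a carbonyl carbon: it carries a doubly bonded oxygen, the nitrogen N6 and the methoxy oxygen O7. N6 bears one hydrogen and an ethyl group, joined through its methylene carbon C5, and a methyl group stands on O7. The reactant is a carbamate, and you can read the whole step as drawn here: `C[O:7][C:2](=O)[NH:6][CH2:5]C>>C[O:7][CH2:5]C.O=[C:2]=[NH:6]`. The steps classed with this one are steps that start from one molecule, taken from two public data sets and computed anew; they share one pattern of bonds with it: a carbon-oxygen bond forms, a carbon-nitrogen bond breaks, a carbon-oxygen bond breaks and a carbon-nitrogen single bond becomes a double bond. In the steps of one class the same bonds change and the same ones share an atom; the members have at most 10 non-hydrogen atoms. Now to our own case: which bonds change? The C2-O7 bond breaks, and the methoxy oxygen O7 takes up a new bond to C5, the C5-O7 bond. C5-N6 breaks in the same step, and the ethyl group is lost from N6. N6-C2 rises to a double bond. How are the reacting atoms linked at the saddle point? C5, N6, C2 and O7 form a ring of four atoms there. And what is new in the products? The one molecule ends as two. In ethyl methyl ether, O7 bears C5 in place of C2. In isocyanic acid, C2 bears two double bonds, one to N6 and one to its oxygen. In this class one molecule passes through the saddle point; level, geometries and harmonic frequencies: B3LYP-D3(BJ)/def2-SVP; an ideal gas, 298.15 K, 1 atm; barriers count from the minimum at the reactant end of the path. The Gibbs free energy of activation is the electronic barrier plus the changes in zero-point energy and thermal enthalpy, plus the entropy term, which is minus the temperature times the change in entropy. This step's barrier: 89.5 kcal/mol in electronic energy, 86.1 kcal/mol in free energy; the correction is -3.4 kcal/mol. The entropy term alone comes to -0.1 kcal/mol: a single molecule keeps its translation and nearly all its rotation on the way to the saddle point. 134 of this class's steps give a median correction of -2.9 kcal/mol; their middle four fifths span -4.4 kcal/mol to -1.5 kcal/mol; the step told here lies inside that range. An estimate for a further step of the class: its electronic barrier with 2.9 kcal/mol taken off, give or take 1.5 kcal/mol; at least four counted steps in five bear that out. Applied here the rule yields 86.6 kcal/mol, the calculation 86.1 kcal/mol; that leaves 0.5 kcal/mol, which is inside the margin.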